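`CC(=O)[C@H:3]1[CH:9]=[CH:2][CH2:5][S@@:4](=O)[O:1]1`

The ring of atoms in which the bonds change runs C3, C9, C2, C5, S4, O1 and back to C3, and the reaction draws it open: `CC(=O)[C@H:3]1[CH:9]=[CH:2][CH2:5][S@@:4](=O)[O:1]1>>CC(=O)/[CH:3]=[CH:9]\[CH:2]=[CH2:5].O=[S:4]=[O:1]`.

The step drawn here, read from left to right, is a retro-hetero-Diels-Alder loss of sulfur dioxide from a sultine to a diene.

What is the starting molecule? The sultine `CC(=O)[C@H:3]1[CH:9]=[CH:2][CH2:5][S@@:4](=O)[O:1]1` is a six-membered ring of one sulfur, one oxygen and four carbons. S4 carries a doubly bonded oxygen outside the ring and is singly bonded to O1 and to C5. C5 is a methylene carbon, C2 and C9 are the two carbons of the ring double bond, and C3 is the ring carbon bonded to O1. C3 and S4 are both stereocentres as drawn.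

What do the reacting atoms bear? C3 carries the acetyl group and one hydrogen, so the carbonyl carbon of that group is bonded directly to a reacting atom. C9 and C2 carry one hydrogen each, and C5 carries two. S4 bears the outer oxygen. The acetyl group is the one carbon substituent on the ring.

What comes off the ring? Two molecules leave the step: the diene `[CH2:5]=[CH:2]/[CH:9]=[CH:3]\C(C)=O` and sulfur dioxide `O=[S:4]=[O:1]`. The diene keeps the acetyl group on C3, and its chain of four carbons runs C3, C9, C2, C5. The sulfur dioxide holds S4, O1 and the outer oxygen.

Which bonds break? C5-S4 breaks, and C3-O1 breaks, both in the same step. No bond joins a new pair of atoms.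

What happens to the bonds that stay? C2-C9 drops to a single bond. C5-C2 rises to a double bond. C9-C3 rises to a double bond. On the sulfur side, O1-S4 rises to a double bond, and the outer oxygen stays doubly bonded to S4.

What shape do the reacting atoms take at the saddle point? They form a ring of six atoms, and the shape is exo and s-cis: the oxygen of the acetyl carbonyl group lies on the same side of its bond to C3 as the forming double bond C9-C3.

At B3LYP-D3(BJ)/def2-SVP in the gas phase: electronic energies, counted from the minimum at the reactant end of the path; a bond's progress is the share made of its change in Wiberg bond order between the path's two ends. The step has a barrier of 19.7 kcal/mol and a reaction energy of +5.2 kcal/mol. The saddle point has C5-S4 at 2.27 Å (bond order 0.44) and C3-O1 at 1.98 Å (bond order 0.37).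

54%: so far, on the mean, the two breaking bonds have come at the saddle point; over 276 steps of the class, computed alike, the median is 55%, and the middle eight tenths run from 53% to 57%: this step lies at the lower edge of that span, within a point of its end. Of these steps the half with a reaction energy of +7.3 kcal/mol or under has its saddle points at a median of 54%, the other half at 56%: in this class the bonds have come less far at the saddle points of the less uphill steps; this step is of the less uphill half. Beside two other classes computed alike, from the most downhill on, each with its median reaction energy and the median of how far the bonds have come at its saddle points: 695 steps of the kind a 1,3-dipolar cycloaddition of a sulfine (a thiocarbonyl oxide) to an alkyne: -56.6 kcal/mol, 30%; 54 steps of the kind a 1,4-shift of a hydrogen from the syn alkyl group of a carbonyl oxide to its end oxygen: -17.3 kcal/mol, 44%; this step's own class, 276 steps: +7.3 kcal/mol, 55%. On a next step of this step's class allow for 2 points to either side of the class's median: eight of ten or more of its steps lie within that; less far the less uphill that next step is. At the more reliable ωB97M-V/def2-TZVP the median reaction energy for the 1,3-dipolar cycloaddition of a sulfine to an alkyne would be about -49 kcal/mol in place of -56.6 kcal/mol.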